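`C[C:9](C)=[S+:7][O-:6].C[C:3]#[C:1]C1CCC1`

Two methyl groups sit on C9 of the sulfine `C[C:9](C)=[S+:7][O-:6]`, where C9 is doubly bonded to S7 and S7 carries O6, with a formal plus charge on S7 and a formal minus charge on O6. The alkyne `C[C:3]#[C:1]C1CCC1` bears a methyl group on C3 and a cyclobutyl group on C1, so its two ends differ. The product is `C[C:9]1(C)[S:7][O:6][C:1](C2CCC2)=[C:3]1C`, a neutral molecule. As drawn, from left to right, this step is a 1,3-dipolar cycloaddition of a sulfine (a thiocarbonyl oxide) to an alkyne. Two bonds are new on the product side. C9-C3 forms and joins the carbon with the two methyl groups to the methyl-bearing end of the alkyne. O6-C1 forms and joins the oxygen to the cyclobutyl-bearing end. No pair of atoms bonded in the reactants is left unbonded in the product. C9-S7 drops to a single bond, and C3-C1, a triple bond in the alkyne, drops to a double bond. The new ring has five members, C9, S7, O6, C1 and C3, with sulfur and oxygen as neighbours. In the product, C9 has four single bonds: to its two methyl groups, to S7 and to C3. C1 holds O6 and the cyclobutyl group, and C3 holds C9 and its methyl group. Both levels are run on one set of geometries, from B3LYP-D3(BJ)/def2-SVP; a reaction energy is the difference between the separate, relaxed molecules of the two sides; the energies are electronic, in the gas phase. This step's reaction energy reads -57.1 kcal/mol at B3LYP-D3(BJ)/def2-SVP and -38.6 kcal/mol at B3LYP-D3(BJ)/def2-TZVP; the shift is +18.5 kcal/mol. Over 679 counted steps of this class, the shift has its median at +19.0 kcal/mol; +17.7 kcal/mol to +20.7 kcal/mol holds eight of ten; this step, one of those counted, lies inside that span. With a further step of this class in hand, add 19.0 kcal/mol to the value at B3LYP-D3(BJ)/def2-SVP, and the result estimates that step's reaction energy at B3LYP-D3(BJ)/def2-TZVP, give or take 1.7 kcal/mol (how far that span reaches from its median); such a margin covers the move from one level to the other and says nothing of the error left at the second. On this step: -57.1 kcal/mol plus 19.0 kcal/mol gives -38.1 kcal/mol; at B3LYP-D3(BJ)/def2-TZVP the calculation gives -38.6 kcal/mol, a gap of 0.5 kcal/mol, inside the margin.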